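How high is the barrier for this silicon step, and where on the path does its top lie?

Let's begin with the drawing, because everything else has to be read against it: `CC[C:3](=[O:7])[SiH2:8]C>>CC[C:3][O:7][SiH2:8]C`. Take the left side atom by atom. C3 is the carbonyl carbon. It carries an ethyl group, a double bond to O7 and a single bond to Si8. Si8 in turn carries a methyl group and two hydrogens, and O7 is bonded to C3 alone.

Now the right side. Si8 keeps its methyl group and its two hydrogens, and its link to the rest of the molecule now runs through O7. O7 is singly bonded to both C3 and Si8, and C3 is left with the ethyl group and O7 as its neighbours.

Set the two sides against each other and the changes appear. Si8-O7 forms. Si8-C3 breaks. C3-O7 drops to a single bond.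

The step drawn here, read from left to right, is a 1,2-shift of silicon from carbon to oxygen in an acylsilane.

That much comes from the drawing alone. Heights and positions on the path have to come from the calculation, so we need its conventions. For everything that follows, the level is B3LYP-D3(BJ)/def2-SVP in the gas phase, the energies are given in electronic energy and a barrier is counted from the minimum at the reactant end of the path, unless something else is named. By bond order is meant the Wiberg bond order in the IAO basis, by charge the IAO charge.

Let's take your questions one at a time, moving along the path from the reactant end. Where does the transition state lie?

The transition state lies at 48% of the stretch of the path in which the bonds change.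

How far have the forming and breaking bonds changed at that point?

The two forming and breaking bonds have made 58% of their change in bond order at the transition state, on average: by that measure (under 40% early, over 60% late) it is central; where it lies on the way, in per cent of the stretch, is another measure.

The path runs in one stage.

How high is the transition state?

The calculation gives a barrier that comes to 37.0 kcal/mol in electronic energy above the minimum at the reactant end of the path at B3LYP-D3(BJ)/def2-SVP in the gas phase. Beside it stands a barrier that comes to 29.9 kcal/mol in electronic energy above the minimum at the reactant end of the path at ωB97M-V/def2-TZVP//B3LYP-D3(BJ)/def2-SVP in the gas phase.

Now we walk the path itself, keeping our eyes on Si8, the atom that changes partners. Look at Si8 and its distances to O7 and C3: once 50% of the stretch of the path in which the bonds change lies behind, the electronic energy at B3LYP-D3(BJ)/def2-SVP in the gas phase has come to 37.0 kcal/mol above the minimum at the reactant end of the path; Si8-O7 measures 1.82 Å (bond order 0.47), Si8-C3 measures 2.08 Å (0.43).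

Then look at Si8, O7 and C3 again: once 97% of that stretch lies behind, the energy has come to 34.2 kcal/mol; Si8-O7 measures 1.75 Å (bond order 0.63), Si8-C3 measures 2.42 Å (0.13).

For the step as a whole, the computed result is a reaction energy that comes to 33.5 kcal/mol in electronic energy between the minima at the two ends of the path at B3LYP-D3(BJ)/def2-SVP in the gas phase.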